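`CC(C)O[C:6](=O)[O:1]/[CH:2]=[CH:8]\[CH:5]=[N:4]\C`

Notes to self on this one. C6 carries a carbonyl oxygen, an isopropoxy group and O1. O1 sits on C2, C2 is double-bonded to C8, C8 is joined to C5, and C5 is double-bonded to N4, which bears a methyl group. Drawn out: `CC(C)O[C:6](=O)[O:1]/[CH:2]=[CH:8]\[CH:5]=[N:4]\C>>CC(C)O[C:6](=O)[N:4](C)/[CH:5]=[CH:8]\[CH:2]=[O:1]`. As drawn, from left to right, this step is a 1,5-shift of an acyl group from oxygen to nitrogen. N4-C6 forms and O1-C6 breaks. C5-C8 rises to a double bond, as does C2-O1, while N4-C5 and C8-C2 each drop to a single bond.

The forecaster pictured N4 attacking C6 while O1 departed and the pi system shifted along the chain. It reasoned that the imine nitrogen should be a decent nucleophile. The forecaster assumed that the isopropoxy group would temper the electrophilic character of C6. It argued that bending the chain out of planarity should cost some conjugation. The forecaster weighed these points to reach its figure for the barrier. For the energy of the step, it reasoned that a nitrogen-acyl bond should be stronger than the oxygen-acyl bond it replaced. It thought that forming a true aldehyde carbonyl should more than pay for the lost imine double bond. The forecaster also expected the product to keep its conjugation from the nitrogen lone pair through to O1.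

Convention for these notes: what follows is electronic energy at ωB97M-V/def2-TZVP on geometries from B3LYP-D3(BJ)/def2-SVP in the gas phase, with each barrier counted from the reactant at its lowest located minimum, wherever nothing else is named. The calculation finds a barrier that comes to 17.0 kcal/mol in electronic energy above the reactant at its lowest located minimum at ωB97M-V/def2-TZVP//B3LYP-D3(BJ)/def2-SVP in the gas phase. The blind forecast of 27.0 kcal/mol for the barrier in electronic energy above the reactant at its lowest located minimum at ωB97M-V/def2-TZVP//B3LYP-D3(BJ)/def2-SVP in the gas phase proved 10.0 kcal/mol too high.

Now the kinds of energy, one at a time. The zero-point term comes in next, with a barrier that comes to 16.6 kcal/mol in electronic energy with zero-point energy above the reactant at its lowest located minimum at ωB97M-V/def2-TZVP//B3LYP-D3(BJ)/def2-SVP in the gas phase. The enthalpy of activation is the enthalpy difference between saddle point and reactant: electronic energy plus zero-point and thermal energy plus the pressure-volume term. That step up the ladder gives a barrier that comes to 15.8 kcal/mol in enthalpy above the reactant at its lowest located minimum at ωB97M-V/def2-TZVP//B3LYP-D3(BJ)/def2-SVP in the gas phase. Going from electronic energy to enthalpy at B3LYP-D3(BJ)/def2-SVP in the gas phase lowers the barrier, counted from the reactant at its lowest located minimum, by 1.2 kcal/mol. Free energy is the next rung, and there the saddle point stands at a barrier that comes to 18.2 kcal/mol in free energy (harmonic, 1 atm) above the reactant at its lowest located minimum at ωB97M-V/def2-TZVP//B3LYP-D3(BJ)/def2-SVP in the gas phase. Going from electronic energy to free energy (harmonic, 1 atm) at B3LYP-D3(BJ)/def2-SVP in the gas phase raises the barrier, counted from the reactant at its lowest located minimum, by 1.2 kcal/mol. The low modes get their own treatment in a barrier that comes to 17.9 kcal/mol in free energy (low modes after Grimme, 1 atm) above the reactant at its lowest located minimum at ωB97M-V/def2-TZVP//B3LYP-D3(BJ)/def2-SVP in the gas phase. The other standard state comes with a barrier that comes to 18.2 kcal/mol in free energy (harmonic, 1 M) above the reactant at its lowest located minimum at ωB97M-V/def2-TZVP//B3LYP-D3(BJ)/def2-SVP in the gas phase and a barrier that comes to 17.9 kcal/mol in free energy (low modes after Grimme, 1 M) above the reactant at its lowest located minimum at ωB97M-V/def2-TZVP//B3LYP-D3(BJ)/def2-SVP in the gas phase.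

Then the zero of the count. Every barrier so far starts from the reactant at its lowest located minimum. The path itself starts from a minimum of its own, which carries a barrier that comes to 10.8 kcal/mol in electronic energy above the minimum at the reactant end of the path at ωB97M-V/def2-TZVP//B3LYP-D3(BJ)/def2-SVP in the gas phase.

Last, where the step leads. The path ends with a reaction energy that comes to -11.8 kcal/mol in electronic energy between the minima at the two ends of the path at ωB97M-V/def2-TZVP//B3LYP-D3(BJ)/def2-SVP in the gas phase. The path also has a reaction energy that comes to -14.0 kcal/mol in electronic energy between the minima at the two ends of the path at B3LYP-D3(BJ)/def2-SVP in the gas phase. The step has a reaction energy that comes to -8.0 kcal/mol in electronic energy between the reactant and the product, each at its lowest located minimum at ωB97M-V/def2-TZVP//B3LYP-D3(BJ)/def2-SVP in the gas phase. The blind forecast of -17.0 kcal/mol for the reaction energy in electronic energy between the reactant and the product, each at its lowest located minimum at ωB97M-V/def2-TZVP//B3LYP-D3(BJ)/def2-SVP in the gas phase proved 9.0 kcal/mol too low.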